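Groups on the reacting atoms, as drawn in `C=[C:7]1[O:1][C:2](=O)[C@@:6]1(C)C(OC)OC>>C=[C:7]=[O:1].COC(OC)[C:6](C)=[C:2]=O`: C6 carries a methyl group and a dimethoxymethyl group, C7 carries an exocyclic methylene, and C2 carries a carbonyl oxygen. As drawn, from left to right, this step is a [2+2] cycloreversion of a 4-alkylidene beta-lactone to two ketenes.

Note to self, read the ring slowly. The reactant is one molecule with a ring of four atoms: C7, O1, C2 and C6. O1 is the ring oxygen, linking the carbonyl carbon C2 to the alkene carbon C7. C6 has four carbon neighbours and no hydrogen: C2, C7, the methyl carbon and the acetal carbon. It is also the one stereocentre drawn. The acetal carbon stands outside the ring and bears one hydrogen and two methoxy groups. C2 and C7 bear no hydrogen either.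

All four ring bonds change. C6-C7 breaks and C2-O1 breaks; these two lie on opposite sides of the ring. C6-C2 rises to a double bond, and O1-C7 rises to a double bond. The ring is gone, and two molecules stand on the right. In `C=[C:7]=[O:1]`, the parent ketene, C7 now bears the methylene and a double bond to O1. In `COC(OC)[C:6](C)=[C:2]=O`, the substituted ketene, C6 now bears the methyl group, the dimethoxymethyl group and a double bond to C2, and C2 bears its oxygen as the end of the new cumulated chain. C6 is a stereocentre no longer.

Gas phase, electronic energies, barriers from the reactant at its lowest located minimum; the geometries come from B3LYP-D3(BJ)/def2-SVP. The barrier of this step: 48.5 kcal/mol at B3LYP-D3(BJ)/def2-SVP; 49.9 kcal/mol at ωB97M-V/def2-TZVP; the move, +1.4 kcal/mol. Eight of ten of the 55 steps of its class computed alike show a move between +0.8 kcal/mol and +3.6 kcal/mol, with a median of +2.0 kcal/mol: this step lies inside that span. Add the class's median to a barrier at B3LYP-D3(BJ)/def2-SVP: in eight of ten or more of these steps the sum lay within 1.6 kcal/mol of the barrier at ωB97M-V/def2-TZVP; on a next step of the class allow for as much. This step's own sum, 50.5 kcal/mol, misses its barrier at ωB97M-V/def2-TZVP by 0.6 kcal/mol: within the allowance; without the median added the miss is 1.4 kcal/mol; this step is itself among the 55 steps counted.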